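In the reaction `CC(C)/[CH:3]=[S+:7]/[O-:4].C/[CH:9]=[CH:1]/C=O>>CC(C)[C@@H:3]1[S:7][O:4][C@@H:1](C=O)[C@@H:9]1C`, an isopropyl group and one hydrogen sit on C3, the carbon end of the three-atom chain C3, S7, O4. C3 is double-bonded to S7, S7 carries a formal positive charge, and O4, bonded to S7 alone, carries a formal negative charge. The chain therefore has two ends, C3 and O4, with sulfur between them. The second partner is a chain of four carbons. C9 bears a methyl group and one hydrogen, C1 bears a formyl group and one hydrogen, and a carbon-carbon double bond joins C9 to C1. This double bond also has two ends, so the two partners can join end to end. The product as drawn, `CC(C)[C@@H:3]1[S:7][O:4][C@@H:1](C=O)[C@@H:9]1C`, shows the pairing: C3 is joined to C9, which places the isopropyl-bearing carbon next to the methyl-bearing carbon, and O4 is joined to C1, the carbon that bears the formyl group. Reading around the product gives C3, S7, O4, C1, C9 and back to C3: a ring of five atoms, made up of one sulfur, one oxygen and three carbons. The formal charges of the chain are absent from this product. The formyl group stands outside the ring, with its carbon-oxygen double bond drawn unchanged. Three neighbouring ring carbons, C3, C9 and C1, each carry one substituent and one hydrogen, and the drawing gives each of them a defined configuration. C3-C9 and O4-C1 form in the same step. The saddle point of this step is exo, with the formyl group s-cis to the C9-C1 double bond, and at this saddle the reacting atoms form a ring of five atoms. Each number in a solvent rests on single points at the gas-phase geometries, in electronic energy at B3LYP-D3(BJ)/def2-SVP, and is set against the gas phase; the barrier is counted from the complex of the two partners; up to 0.5 kcal/mol counts as about the same. For this ring closure the calculation gives a barrier of 15.2 kcal/mol in the gas phase. Acetonitrile raises the barrier by 0.8 kcal/mol in the conductor-like model and raises it by 0.5 kcal/mol in SMD: the second counts as about the same as in the gas phase. Toluene raises the barrier by 0.4 kcal/mol in the conductor-like model and raises it by 0.4 kcal/mol in SMD: both count as about the same as in the gas phase. Acetonitrile and toluene leave the barrier about where the other does, 0.4 kcal/mol apart, both in the conductor-like model. Charges are IAO charges. The labelled atoms are C3, S7 and O4 of the chain and C9 and C1 of the double bond: C3-C9 and O4-C1 form, C3-S7 and C9-C1 each drop to a single bond, and S7-O4 is drawn as a single bond on both sides. Signs aside, the labelled atoms bear 0.46 e less charge at the transition state than at the reactant end of the path. In every 100 steps computed alike whose labelled atoms bear over 0.10 e less charge, signs aside, at the transition state, acetonitrile in the conductor-like model lowers the barrier in 31, raises it in 33 and leaves it about the same in 36: this step belongs to the 33 with the higher barrier; in SMD acetonitrile leaves this step's barrier about the same. A basis as small as def2-SVP describes oxidised sulfur poorly. This step's gas-phase barrier is better taken from ωB97M-V/def2-TZVP, which on the same geometries gives 23.4 kcal/mol.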